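The opening thought on seeing the structures concerns which atom meets which: `C[CH:5]=[N+:2]=[N-:9].C/[CH:7]=[CH:1]/[N+](=O)[O-]>>C[C@H:5]1[N:2]=[N:9][C@H:7](C)[CH:1]1[N+](=O)[O-]`. As drawn, from left to right, this step is a 1,3-dipolar cycloaddition of a diazo compound to an alkene. Partner A is `C[CH:5]=[N+:2]=[N-:9]`, which bears N2, C5 and N9, and partner B is `C/[CH:7]=[CH:1]/[N+](=O)[O-]`, which bears C1 and C7. Partner A is a chain of three atoms with N2 in the middle, C5 at its carbon end and N9 at its nitrogen end, and C5 bears a methyl group. In partner B the double bond joins C1, which bears the nitro group, to C7, which bears the second methyl group. Two bonds form, C5-C1 and N9-C7, while the drawn double bonds C5-N2 and C1-C7 each drop to a single bond. The product holds a five-membered ring of C5, N2, N9, C7 and C1, with the nitrogen pair N2 and N9 lying between C5 and C7.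

The forecaster reasoned that partner A would act as a nucleophilic dipole whose highest occupied orbital had its larger coefficient on carbon. It reasoned that partner B would be a strongly electron-poor alkene whose lowest unoccupied orbital had its larger coefficient on C7, the carbon remote from the nitro group. The forecaster concluded that the attack of C5 on C1 would be the less favourable match of orbitals. It expected this mismatch to push the barrier up somewhat, and it expected the strong pairing of the two partners to hold the barrier down. The forecaster reasoned that the mismatch would leave the two new bonds unequal in length. It argued that the nitrogen end of the dipole would be the more electrophilic end, and it expected N9-C7 to be the shorter bond at the transition state, with C5-C1 the longer one. The forecaster judged that a reactive dipole and an activated alkene should give an exothermic step, and it concluded that the transition state would lie early.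

The calculation locates a saddle point with a single imaginary frequency of 417i cm-1, and along the path the bonds change in one stage. What do the two forming bonds measure at that point? The optimised structure has a C5-C1 distance of 2.30 Å at the transition state; the forecast of 2.55 Å for C5-C1 was 0.25 Å too long. The bond from the nitrogen end comes out with an N9-C7 distance of 2.12 Å. The forecast of 2.25 Å for N9-C7 was 0.13 Å too long, which counts as a hit. In the motion across the saddle point, C5-C1 makes up 57% of the stretching of the two forming bonds in the imaginary mode, and N9-C7 makes up 43% of the stretching of the two forming bonds in the imaginary mode. The path ends at the product with a C5-C1 distance of 1.55 Å at the product end of the path and an N9-C7 distance of 1.49 Å.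

To follow the bonding itself, by bond order is meant the Wiberg bond order in the IAO basis, by charge the IAO charge, at B3LYP-D3(BJ)/def2-SVP. The saddle point carries a C5-C1 bond order of 0.31 at the transition state and an N9-C7 bond order of 0.37. Measured against the whole path, C5-C1 has made 31% of its change in bond order, and N9-C7 has made 37% of its change in bond order. On average the two forming bonds stand at 34% of their change in bond order, with a synchronicity of 0.92 at the transition state. Inside the partners the same structure has a C5-N2 bond order of 1.31 at the transition state, a C1-C7 bond order of 1.46 and an N2-N9 bond order of 2.23. As for the place of the saddle point on the path, the blind forecast that the transition state would be early holds: the transition state is early.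

Which way has charge moved between the partners? At that geometry, partner A has given up 0.17 e of charge at the transition state, and partner B has taken up 0.17 e of charge at the transition state. The frontier orbitals of the two molecules place the HOMO of partner A at -5.7 eV at B3LYP-D3(BJ)/def2-SVP and the LUMO of partner B at -2.4 eV at B3LYP-D3(BJ)/def2-SVP. Across the pair, the gap from the HOMO of partner A to the LUMO of partner B at B3LYP-D3(BJ)/def2-SVP, 3.3 eV, is smaller than the gap from the HOMO of partner B to the LUMO of partner A at B3LYP-D3(BJ)/def2-SVP, 6.7 eV.

Turning to energies, the level is ωB97M-V/def2-TZVP//B3LYP-D3(BJ)/def2-SVP in the gas phase, the energies are given in electronic energy and a barrier is counted from the complex of the two partners, unless something else is named. From the complex to the ring, the calculation gives a -34.9 kcal/mol reaction energy between the minima at the two ends of the path, in electronic energy at ωB97M-V/def2-TZVP//B3LYP-D3(BJ)/def2-SVP in the gas phase. Reaching the saddle point asks each partner to change its shape: the electronic distortion energy of partner A at B3LYP-D3(BJ)/def2-SVP in the gas phase, 18.9 kcal/mol, is larger than that of partner B, 8.8 kcal/mol. Against this cost stands an electronic interaction energy of -23.3 kcal/mol between the two distorted partners at the transition state at B3LYP-D3(BJ)/def2-SVP in the gas phase. How high is the saddle point above the complex? With the saddle point and the minima on both sides kept as optimised at B3LYP-D3(BJ)/def2-SVP, the barrier in electronic energy above the complex of the two partners in the gas phase comes to 13.3 kcal/mol at B3LYP-D3(BJ)/def2-SVP, 16.1 kcal/mol at M06-2X/def2-TZVP, 11.7 kcal/mol at PBE0-D3(BJ)/def2-SVP, 15.2 kcal/mol at ωB97X-D/def2-SVP and 14.7 kcal/mol at ωB97M-V/def2-TZVP. The blind forecast of 14.0 kcal/mol for the barrier in electronic energy above the complex of the two partners at ωB97M-V/def2-TZVP//B3LYP-D3(BJ)/def2-SVP in the gas phase was 0.7 kcal/mol too low, which counts as a hit.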